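Here is the step we look at today: `COc1ccc([C:5]#[N+:6][CH2-:1])cc1.FC(F)(F)C[C:9]#[CH:4]>>COc1ccc([C:5]2=[N:6][CH2:1][C:9](CC(F)(F)F)=[CH:4]2)cc1`. Two new bonds have to be made, C5-C4 and C1-C9, and you find both on the product side only. As drawn, from left to right, this step is a 1,3-dipolar cycloaddition of a nitrile ylide to an alkyne.

Which molecules are you looking at? On the left stands the nitrile ylide `[CH2-:1][N+:6]#[C:5]c1ccc(OC)cc1`. Read it along its chain: C1 is a methylene end carrying the formal negative charge, N6 carries the formal positive charge, and C5 is tied to N6 by a triple bond as drawn. C5 has one further substituent, a benzene ring with a methoxy group para to the point of attachment. Its partner is the alkyne `[CH:4]#[C:9]CC(F)(F)F`. What sits at the two alkyne carbons? C4 is the terminal carbon and bears one hydrogen; C9 bears a trifluoroethyl group, a methylene linked to a trifluoromethyl group.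

What stands on the right? One molecule, `COc1ccc([C:5]2=[N:6][CH2:1][C:9](CC(F)(F)F)=[CH:4]2)cc1`, with a five-membered ring made of C5, N6, C1, C9 and C4. Which bonds are gone? As drawn, no bond breaks outright between two atoms; what you see is a bond of lower multiplicity in two places. The triple bond C4-C9 of the alkyne is a double bond in the product, and the carbon-nitrogen triple bond of the ylide is a double bond as well. And the formal charges? The product is drawn with none at any atom, and C1 is now a ring methylene bonded to N6 and C9.

Each reaction energy is taken between the separate, relaxed molecules of the two sides; the energies are electronic, in the gas phase; only the level of the energy changes: the geometries are those of B3LYP-D3(BJ)/def2-SVP. This step's reaction energy reads -88.0 kcal/mol at B3LYP/def2-SVP and -94.8 kcal/mol at B3LYP-D3(BJ)/def2-SVP, a shift of -6.8 kcal/mol. In this class, with 296 steps counted, the median shift is -7.3 kcal/mol, with eight of ten between -9.4 kcal/mol and -5.8 kcal/mol; this step, one of those counted, lies inside that span. As to a further step of the class, the estimate of the reaction energy at B3LYP-D3(BJ)/def2-SVP is the value at B3LYP/def2-SVP less 7.3 kcal/mol, give or take 2.1 kcal/mol, as far as that span reaches from the median; such a margin covers the move from one level to the other and says nothing of the error left at the second. On this step: -88.0 kcal/mol less 7.3 kcal/mol gives -95.3 kcal/mol, where B3LYP-D3(BJ)/def2-SVP gives -94.8 kcal/mol; the difference, 0.5 kcal/mol, is inside the margin.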